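`[BH3-:3][NH3+:5].C[C:9](C)=[N:6]c1cc(F)cc(F)c1`

Two methyl groups stand on C9 of the imine and a difluorophenyl ring stands on N6 in the reaction drawn as `[BH3-:3][NH3+:5].C[C:9](C)=[N:6]c1cc(F)cc(F)c1>>[BH2:3][NH2:5].C[CH:9](C)[NH:6]c1cc(F)cc(F)c1`. As drawn, from left to right, this step is a transfer of two hydrogens from an amine borane to an imine. The amine borane bears only hydrogens on its boron and nitrogen: B3 carries three, among them H3, and N5 carries three, among them H5. B3 has a formal negative charge and N5 a formal positive charge. In the imine, C9 and N6 are joined by a double bond, and neither atom carries a hydrogen. The ring bears two fluorine atoms, each meta to the ring carbon bonded to N6. H5 passes from N5 to N6: H5-N5 breaks and H5-N6 forms. H3 passes from B3 to C9: B3-H3 breaks and H3-C9 forms. C9-N6 drops to a single bond. The boron product is drawn without formal charges, with two hydrogens on B3 and two on N5. In the amine product, C9 bears the former H3, the two methyl groups and N6, and N6 bears the former H5, C9 and the ring. As its zero a barrier has the separated molecules; every structure stays as optimised in the gas phase; a solvent model changes the energy alone; the level is B3LYP-D3(BJ)/def2-SVP throughout, and the kind of energy is electronic. This step's barrier stands at 5.4 kcal/mol in the gas phase and at 16.5 kcal/mol in a conductor-like polarizable continuum model of acetonitrile, and the shift is +11.1 kcal/mol. With 117 steps of this class counted, a median shift of +9.4 kcal/mol is found, and a span of +6.9 kcal/mol to +11.1 kcal/mol for eight of ten; this step is one of the counted; it lies at the upper edge of that span. If a further step of this class is in question, the barrier in the gas phase plus 9.4 kcal/mol serves as the estimate of the one in the conductor-like model of acetonitrile, plus or minus 2.5 kcal/mol, the farthest that the span runs from its median; that margin is on the change of medium alone. For the step at hand, 5.4 kcal/mol plus 9.4 kcal/mol gives 14.8 kcal/mol; the barrier computed in the conductor-like model of acetonitrile is 16.5 kcal/mol; the gap, 1.7 kcal/mol, lies inside the margin; the barrier in the gas phase, left as it is, lies 11.1 kcal/mol from the value computed in the conductor-like model of acetonitrile. B3LYP-D3(BJ)/def2-SVP puts this step's gas-phase barrier too low: on the same geometries ωB97M-V/def2-TZVP gives 12.7 kcal/mol.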